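Look at the groups on the reacting carbons in `COC(=O)[C:6](COC/[CH:2]=[CH:7]/[CH:5]=[CH2:4])=[CH2:3]>>COC(=O)[C@:6]12COC[C@H:2]1[CH:7]=[CH:5][CH2:4][CH2:3]2`. C6 carries the ester group and is double-bonded to C3, a bare methylene end. C6 also holds a tether of a methylene, an ether oxygen and a second methylene, and that tether ends at C2. C2 bears one hydrogen and starts the conjugated chain C2, C7, C5, C4, whose far end, C4, is another bare methylene.

The step drawn here, read from left to right, is an intramolecular Diels-Alder reaction.

C4-C3 and C2-C6 form, C5-C7 rises to a double bond, and C4-C5, C7-C2 and C3-C6 each drop to a single bond. The tether closes a five-membered ring, fused to a new six-membered ring. The saddle point in question has a cis ring fusion and an s-cis carbonyl group on C6.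

The forecaster reasoned that the ester group on C6 would assist the step. The forecaster thought that the short tether and the quaternary carbon forming at C6 would offset that help. The forecaster reasoned that trading two pi bonds for two sigma bonds would make the reaction strongly downhill. It expected the fused rings and a relaxed extended reactant as reference to trim that gain.

Now the numbers: here the level is ωB97M-V/def2-TZVP//B3LYP-D3(BJ)/def2-SVP in the gas phase, energies are told in electronic energy and a barrier is measured from the reactant at its lowest located minimum, save where something else is named. The climb to the saddle point comes out as a barrier of 23.3 kcal/mol above the reactant at its lowest located minimum, in electronic energy at ωB97M-V/def2-TZVP//B3LYP-D3(BJ)/def2-SVP in the gas phase. The blind forecast of 22.0 kcal/mol for the barrier in electronic energy above the reactant at its lowest located minimum at ωB97M-V/def2-TZVP//B3LYP-D3(BJ)/def2-SVP in the gas phase turned out 1.3 kcal/mol too low, which counts as a hit.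

Counting zero-point energy, the step shows a barrier of 24.1 kcal/mol above the reactant at its lowest located minimum, in electronic energy with zero-point energy at ωB97M-V/def2-TZVP//B3LYP-D3(BJ)/def2-SVP in the gas phase. As enthalpy, it shows a barrier of 22.7 kcal/mol above the reactant at its lowest located minimum, in enthalpy at ωB97M-V/def2-TZVP//B3LYP-D3(BJ)/def2-SVP in the gas phase.

The free energy of activation is the free-energy gap between the saddle point and the reactant, the quantity that governs the rate of the step. The plain harmonic treatment gives a barrier of 27.5 kcal/mol above the reactant at its lowest located minimum, in free energy (harmonic, 1 atm) at ωB97M-V/def2-TZVP//B3LYP-D3(BJ)/def2-SVP in the gas phase. The other standard state gives a barrier of 27.5 kcal/mol above the reactant at its lowest located minimum, in free energy (harmonic, 1 M) at ωB97M-V/def2-TZVP//B3LYP-D3(BJ)/def2-SVP in the gas phase. A separate treatment of the low modes gives a barrier of 26.3 kcal/mol above the reactant at its lowest located minimum, in free energy (low modes after Grimme, 1 atm) at ωB97M-V/def2-TZVP//B3LYP-D3(BJ)/def2-SVP in the gas phase, and its partner at the other standard state is a barrier of 26.3 kcal/mol above the reactant at its lowest located minimum, in free energy (low modes after Grimme, 1 M) at ωB97M-V/def2-TZVP//B3LYP-D3(BJ)/def2-SVP in the gas phase.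

Now keep the structures and change the method: level after level on the same structures (the saddle point and the minima on both sides, from B3LYP-D3(BJ)/def2-SVP), the barrier in electronic energy above the reactant at its lowest located minimum in the gas phase reads 18.2 kcal/mol at B3LYP-D3(BJ)/def2-SVP, 25.2 kcal/mol at B3LYP/6-31G(d), 17.8 kcal/mol at B3LYP-D3(BJ)/6-31G(d), 23.1 kcal/mol at M06-2X/def2-TZVP and 23.3 kcal/mol at ωB97M-V/def2-TZVP. Taking each against the geometry's own method, from B3LYP-D3(BJ)/def2-SVP to B3LYP/6-31G(d)//B3LYP-D3(BJ)/def2-SVP the barrier, counted from the reactant at its lowest located minimum, rises by 7.0 kcal/mol; both barriers are in electronic energy in the gas phase. With dispersion kept on the small basis, from B3LYP-D3(BJ)/def2-SVP to B3LYP-D3(BJ)/6-31G(d)//B3LYP-D3(BJ)/def2-SVP the barrier, counted from the reactant at its lowest located minimum, moves by 0.4 kcal/mol: the two values count as about the same; both barriers are in electronic energy in the gas phase. For the remaining functional, from B3LYP-D3(BJ)/def2-SVP to M06-2X/def2-TZVP//B3LYP-D3(BJ)/def2-SVP the barrier, counted from the reactant at its lowest located minimum, rises by 4.9 kcal/mol; both barriers are in electronic energy in the gas phase.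

Solvent comes last, and going from the gas phase to a conductor-like polarizable continuum model of acetonitrile at B3LYP-D3(BJ)/def2-SVP, in electronic energy, moves the barrier, counted from the reactant at its lowest located minimum, by 0.2 kcal/mol: the two values count as about the same, while going from the gas phase to the SMD (solvation model based on density) continuum model of acetonitrile at B3LYP-D3(BJ)/def2-SVP, in electronic energy, moves the barrier, counted from the reactant at its lowest located minimum, by 0.1 kcal/mol: the two values count as about the same. The toluene models come next: going from the gas phase to a conductor-like polarizable continuum model of toluene at B3LYP-D3(BJ)/def2-SVP, in electronic energy, moves the barrier, counted from the reactant at its lowest located minimum, by 0.1 kcal/mol: the two values count as about the same, and going from the gas phase to the SMD (solvation model based on density) continuum model of toluene at B3LYP-D3(BJ)/def2-SVP, in electronic energy, moves the barrier, counted from the reactant at its lowest located minimum, by 0.1 kcal/mol: the two values count as about the same.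

The step ends at a reaction energy that comes to -42.3 kcal/mol between the minima at the two ends of the path, in electronic energy at ωB97M-V/def2-TZVP//B3LYP-D3(BJ)/def2-SVP in the gas phase. The geometry's own method shows a reaction energy that comes to -37.9 kcal/mol between the minima at the two ends of the path, in electronic energy at B3LYP-D3(BJ)/def2-SVP in the gas phase. The step also shows a reaction energy that comes to -39.0 kcal/mol between the reactant and the product, each at its lowest located minimum, in electronic energy at ωB97M-V/def2-TZVP//B3LYP-D3(BJ)/def2-SVP in the gas phase. The blind forecast of -32.0 kcal/mol for the reaction energy in electronic energy between the reactant and the product, each at its lowest located minimum at ωB97M-V/def2-TZVP//B3LYP-D3(BJ)/def2-SVP in the gas phase turned out 7.0 kcal/mol too high.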